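Reading the drawing, I look at what hangs on the atoms that have to react. In the nitrone `C1CC1[N+:7](=[CH2:3])[O-:6]` a cyclopropyl ring sits on N7, while C3 is a bare methylene end and O6 carries the formal negative charge. In `CN(C)C(=O)[C:4]#[N:5]` the dimethylamide group sits directly on C4, the carbon of the cyano group, and N5 is the open end of that group. The change as drawn is `C1CC1[N+:7](=[CH2:3])[O-:6].CN(C)C(=O)[C:4]#[N:5]>>CN(C)C(=O)[C:4]1=[N:5][CH2:3][N:7](C2CC2)[O:6]1`. As drawn, from left to right, this step is a 1,3-dipolar cycloaddition of a nitrone to a nitrile.

Two bonds form: C3-N5 and O6-C4. C3-N7 drops to a single bond, and N5-C4 is drawn triple on the left and double on the right. The product carries a five-membered ring, with the cyclopropyl ring still on N7 and the dimethylamide group still on C4.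

What I want to know is how high the saddle point stands over the starting materials. And when someone quotes me "the barrier", which number is meant, and how far apart are the numbers for one and the same saddle point?

A word on the bookkeeping: energies are given in electronic energy at ωB97M-V/def2-TZVP//B3LYP-D3(BJ)/def2-SVP in the gas phase, unless something else is named, and a barrier is counted from the separated molecules. On that footing the step has a barrier in electronic energy above the separated molecules at ωB97M-V/def2-TZVP//B3LYP-D3(BJ)/def2-SVP in the gas phase that comes to 10.3 kcal/mol. That figure is the starting point for a walk through the other kinds of energy.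

The first stop is zero-point energy, where the step has a barrier in electronic energy with zero-point energy above the separated molecules at ωB97M-V/def2-TZVP//B3LYP-D3(BJ)/def2-SVP in the gas phase that comes to 11.8 kcal/mol. Going from electronic energy to electronic energy with zero-point energy at B3LYP-D3(BJ)/def2-SVP in the gas phase raises the barrier, counted from the separated molecules, by 1.5 kcal/mol. Enthalpy comes next, and there the calculation shows a barrier in enthalpy above the separated molecules at ωB97M-V/def2-TZVP//B3LYP-D3(BJ)/def2-SVP in the gas phase that comes to 11.3 kcal/mol. Going from electronic energy to enthalpy at B3LYP-D3(BJ)/def2-SVP in the gas phase moves the barrier, counted from the separated molecules, by 1.0 kcal/mol, which counts as about the same.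

Now for the number a synthetic chemist cares about. The free energy of activation is the difference in Gibbs free energy between the transition state and the starting materials, the quantity that enters a rate expression. Taken with harmonic vibrations, the step has a barrier in free energy (harmonic, 1 atm) above the separated molecules at ωB97M-V/def2-TZVP//B3LYP-D3(BJ)/def2-SVP in the gas phase that comes to 24.7 kcal/mol. Going from electronic energy to free energy (harmonic, 1 atm) at B3LYP-D3(BJ)/def2-SVP in the gas phase raises the barrier, counted from the separated molecules, by 14.4 kcal/mol. Low modes are a separate choice, and treated after Grimme they give a barrier in free energy (low modes after Grimme, 1 atm) above the separated molecules at ωB97M-V/def2-TZVP//B3LYP-D3(BJ)/def2-SVP in the gas phase that comes to 25.5 kcal/mol. Going from electronic energy to free energy (low modes after Grimme, 1 atm) at B3LYP-D3(BJ)/def2-SVP in the gas phase raises the barrier, counted from the separated molecules, by 15.2 kcal/mol.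

The standard state is the last choice to make. The harmonic treatment then gives a barrier in free energy (harmonic, 1 M) above the separated molecules at ωB97M-V/def2-TZVP//B3LYP-D3(BJ)/def2-SVP in the gas phase that comes to 22.8 kcal/mol, and the treatment after Grimme gives a barrier in free energy (low modes after Grimme, 1 M) above the separated molecules at ωB97M-V/def2-TZVP//B3LYP-D3(BJ)/def2-SVP in the gas phase that comes to 23.6 kcal/mol.

Where does the step lead once the ring is closed? The path shows a -11.8 kcal/mol reaction energy in electronic energy between the minima at the two ends of the path at B3LYP-D3(BJ)/def2-SVP in the gas phase. The step ends with a -15.5 kcal/mol reaction energy in electronic energy between the minima at the two ends of the path at ωB97M-V/def2-TZVP//B3LYP-D3(BJ)/def2-SVP in the gas phase.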